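Start with what sits on the reacting atoms in `O=[C:1]=[C:7](Cl)Cl.C[C:5]#[C:2]C#N>>C[C:5]1=[C:2](C#N)[C:1](=O)[C:7]1(Cl)Cl`. C1 carries the oxygen through a double bond and is joined to C7 by a second double bond, and C7 carries two chlorines. In the other molecule, C5 and C2 share a triple bond; C5 carries a methyl group and C2 carries the cyano group. As drawn, from left to right, this step is a [2+2] cycloaddition of a ketene with an alkyne to a cyclobutenone. As for names, partner A is `O=[C:1]=[C:7](Cl)Cl`, which bears C1 and C7, and partner B is `C[C:5]#[C:2]C#N`, which bears C2 and C5.

Which bonds change? Two bonds form, C7-C5 and C1-C2, and they close a ring. C7-C1 drops to a single bond, and C2-C5 goes from a triple bond to a double bond. The chlorines stay on C7, the methyl group stays on C5 and the cyano group stays on C2. That leaves several questions open for you. Do the two new bonds grow in step, or does one run ahead? Which partner hands over electrons? What does it cost to bend each partner into shape, and how high is the climb?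

Go to the saddle point, which has a single imaginary frequency of 280i cm-1. Its structure has C7-C5 at 2.80 Å and C1-C2 at 1.76 Å at the transition state. For scale, the product has a C7-C5 distance of 1.52 Å at the product end of the path and a C1-C2 distance of 1.50 Å.

How far has each bond come? The bond orders are of Wiberg's kind, in the IAO basis and the charges are IAO charges, at B3LYP-D3(BJ)/def2-SVP. At the transition state, C7-C5 is less advanced than C1-C2. C7-C5 stands at 14% of its change in bond order at the transition state, while C1-C2 stands at 53% of its change in bond order. What moves in the imaginary mode? C1-C2 makes up 97% of the stretching of the two forming bonds in the imaginary mode. And where does the saddle point lie on the path? On average the two forming bonds stand at 34% of their change in bond order at the transition state, and the transition state is early.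

Which partner gives electrons? Partner B has given up 0.21 e of charge at the transition state, and partner A has taken up 0.21 e of charge at the transition state. Do the frontier orbitals pick out a direction by themselves? The gap from the HOMO of partner A to the LUMO of partner B at B3LYP-D3(BJ)/def2-SVP, 5.3 eV, and the gap from the HOMO of partner B to the LUMO of partner A at B3LYP-D3(BJ)/def2-SVP, 5.4 eV, are about the same.

Now the energies. The setting, unless another is named: free energy (harmonic, 1 atm), ωB97M-V/def2-TZVP//B3LYP-D3(BJ)/def2-SVP, the gas phase, with a barrier measured from the separated molecules. What does bending each partner cost, and what comes back once they interact? In the calculation, the 25.8 kcal/mol of electronic energy to distort partner A, the 8.6 kcal/mol of electronic energy to distort partner B and the electronic interaction energy of -16.6 kcal/mol between them add up to the barrier of 17.8 kcal/mol in electronic energy above the separated molecules at B3LYP-D3(BJ)/def2-SVP in the gas phase. How high is the climb in free energy? The calculation gives a barrier of 35.1 kcal/mol at ωB97M-V/def2-TZVP//B3LYP-D3(BJ)/def2-SVP in the gas phase, in free energy (harmonic, 1 atm), above the separated molecules. And where does the step end? It ends at a reaction energy of -38.6 kcal/mol at ωB97M-V/def2-TZVP//B3LYP-D3(BJ)/def2-SVP in the gas phase, in free energy (harmonic, 1 atm), between the separate, relaxed molecules of the two sides.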